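`C[C:3]1=[N+:7]([O-:4])CCC1.C/[CH:8]=[CH:1]\C(F)(F)F`

Both reactions start from the same cyclic molecule, `C[C:3]1=[N+:7]([O-:4])CCC1`, in which C3 carries a methyl group and is doubly bonded to N7, and N7 carries the negatively charged O4. Both alkenes have a methyl group on C8. The trifluoromethyl member is drawn as `C[C:3]1=[N+:7]([O-:4])CCC1.C/[CH:8]=[CH:1]\C(F)(F)F>>C[C@@:3]12CCC[N:7]1[O:4][C@@H:8](C)[C@H:1]2C(F)(F)F`. Two bonds form in the same step, C3-C1 and O4-C8, while C3-N7 and C1-C8 each drop to a single bond.

One thing differs: the group on C1. The cyanomethyl member has the alkene `C/[CH:8]=[CH:1]\CC#N` in place of the trifluoromethyl one. C1 is an atom that gains a bond, and the change sits directly on it.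

What has to be known? Does the barrier respond to this change at all, and in which direction? Does the new bond at C1 stand differently in the two members from the new bond at C8? Do the charges on the alkene carbons differ? Does the end of the step differ?

The barrier comes first, and it needs a convention: unless something else is named, an energy here is an electronic energy at ωB97M-V/def2-TZVP on geometries from B3LYP-D3(BJ)/def2-SVP in the gas phase and a barrier is counted from the separated molecules. For this pair, from the trifluoromethyl member to the cyanomethyl member the barrier in electronic energy above the separated molecules at ωB97M-V/def2-TZVP//B3LYP-D3(BJ)/def2-SVP in the gas phase goes up by 1.5 kcal/mol, from 11.4 kcal/mol to 12.9 kcal/mol.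

A barrier is one number for a whole step, and it names no bond. Each transition state has to be examined, bond by bond, and both are exo. Charges are IAO charges and bond orders are Wiberg bond orders in the IAO basis, at B3LYP-D3(BJ)/def2-SVP.

Start with C3-C1, the bond that ends on the changed carbon, and set O4-C8 and the atoms C3 and O4 beside it. How do the two members compare there? The two members are about the same in the share of its change in bond order that C3-C1 has made, the share of its change in bond order that O4-C8 has made, the charge on C3 and the charge on O4, all at the transition state.

Within the cyanomethyl member, how do the two new bonds stand against each other? At the transition state of the cyanomethyl member, O4-C8 and C3-C1 are about equally far along. And where on the path do the saddle points sit? The transition state is central in both members.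

Two atoms remain to be checked. What charge does C1 carry, the atom that bears the changed group? The charge on C1 at the transition state of the trifluoromethyl member, -0.29 e, is more negative than that at the transition state of the cyanomethyl member, -0.21 e. And C8, its partner in the alkene? The charge on C8 at the transition state of the trifluoromethyl member, -0.02 e, is more positive than that at the transition state of the cyanomethyl member, -0.05 e.

Does the change reach the products? The reaction energy in electronic energy between the separate, relaxed molecules of the two sides at ωB97M-V/def2-TZVP//B3LYP-D3(BJ)/def2-SVP in the gas phase for the trifluoromethyl member, -30.9 kcal/mol, and that for the cyanomethyl member, -30.4 kcal/mol, are about the same.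

A careful reader still has to ask one thing: does the order of the two barriers hang on the method behind the energies? The barrier in electronic energy above the separated molecules at B3LYP-D3(BJ)/def2-SVP in the gas phase for the cyanomethyl member, 8.2 kcal/mol, is higher than that for the trifluoromethyl member, 5.8 kcal/mol.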